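At the reactant end of the path nothing has started to change yet, and all the reacting atoms still sit in one bicyclic molecule, `CC(C)C[C:9]1=[C:1](C#N)[C@@H:5]2O[C@H:2]1[CH:8]=[CH:7]2`. As drawn, the whole step reads `CC(C)C[C:9]1=[C:1](C#N)[C@@H:5]2O[C@H:2]1[CH:8]=[CH:7]2>>CC(C)C[c:9]1[c:1](C#N)[cH:5]o[cH:2]1.[CH:7]#[CH:8]`. As drawn, from left to right, this step is a retro-Diels-Alder loss of an alkyne from a 7-oxanorbornadiene to a furan.

Walk round the reactant atom by atom, as with any drawing one has to check. C2 and C5 are the two bridgehead carbons, and each carries one hydrogen. Three bridges run between them. One is a lone oxygen atom. One is C7 and C8, joined by a double bond, each with one hydrogen and nothing else. The third is C1 and C9, also joined by a double bond, and this is where the substituents stand. C1 carries the cyano group and is bonded to C5. C9 carries the isobutyl group, attached through its methylene end, and is bonded to C2. The molecule therefore holds two different carbon-carbon double bonds: the bare one, C8-C7, and the substituted one, C1-C9. The oxygen bridge, the substituted bridge and the two bridgeheads make a five-membered ring, and that ring is the one that survives as the furan. The two carbon bridges and the bridgeheads make a six-membered ring.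

Two bonds break, C5-C7 and C2-C8. These are the two single bonds that tie the bare bridge to the bridgeheads. Cutting them sets C7 and C8 free as acetylene, `[CH:7]#[CH:8]`, and C8-C7 rises to a triple bond. What remains is the substituted furan, `CC(C)C[c:9]1[c:1](C#N)[cH:5]o[cH:2]1`. In that ring C5-C1 rises to a double bond, C9-C2 rises to a double bond, and C1-C9 drops to a single bond. The oxygen keeps both its bonds, to C2 and to C5.

Now look at what stands next to each breaking bond. C5 has the ring oxygen on it and sits beside C1 with its cyano group. C2 has the same oxygen on it and sits beside C9 with its isobutyl group. The far ends of the two breaking bonds, C7 and C8, carry hydrogen alone. In the furan the cyano and isobutyl groups stand on neighbouring carbons, and the two carbons joined to oxygen each carry one hydrogen.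

Counted from the minimum at the reactant end of the path, the energies are electronic, at B3LYP-D3(BJ)/def2-SVP in the gas phase; how far a bond has come is measured by the share made of its change in Wiberg bond order from end to end of the path. This step's barrier is 38.5 kcal/mol and its reaction energy +14.7 kcal/mol. The saddle point has C5-C7 at 2.10 Å (bond order 0.41) and C2-C8 at 2.23 Å (bond order 0.36). On the mean the two breaking bonds have come 61% of their way at the saddle point; the 224 steps of its class computed alike show a median of 60%, eight of ten between 59% and 63%: this step lies inside that span. Cut in two at their median reaction energy, +11.2 kcal/mol, these steps stand so: the less uphill half has its saddle points at a median of 60%, the other half at 61%: within a point of each other: in this class the two halves do not part; this step is of the more uphill half. Three classes computed alike, in the order of their median reaction energies, each with that median and with the median of how far the bonds have come at its saddle points: a 1,3-dipolar cycloaddition of a nitrile sulfide to an alkyne, 395 steps: -75.2 kcal/mol, 18%; a gas-phase four-centre addition of a single alcohol molecule across the carbonyl group of a ketene, 30 steps: -10.6 kcal/mol, 49%; this step's class, 224 steps: +11.2 kcal/mol, 60%. In this step's class the bonds have come within 3 points of the class's median in eight of ten or more of the steps: so much to allow for on a next step of the class.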